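The two reactants are `[H]/[N:7]=[CH:9]\C` and `C=[CH:5][CH2:2][NH2:4]`. In the imine, N7 carries one hydrogen and is doubly bonded to C9, which bears a methyl group and one hydrogen. In the amine, N4 carries H4 and sits on the methylene carbon C2, and C2 is bonded to C5, the inner carbon of a vinyl group. The products are `[NH:4]=[CH2:2]` and `C=[CH:5][CH:9](C)[NH2:7]`. Setting the two sides next to each other shows what has to change. C5-C9 forms and H4-N7 forms, while C2-C5 breaks and N4-H4 breaks. C2-N4 rises to a double bond, and C9-N7 drops to a single bond. The vinyl double bond is drawn the same on both sides. At the saddle point the reacting atoms H4, N4, C2, C5, C9 and N7 form a ring of six atoms.

The forecaster reasoned that breaking a carbon-carbon single bond in this step should make the barrier high. It reasoned that the lone pair on N4 would help by feeding the developing double bond to C2 as C2-C5 lengthens. The forecaster thought that the methyl group on C9 would steady a partly positive imine carbon. Hydrogen transfer between two nitrogen atoms was expected to be easy, so N4-H4 should be clearly stretched at the saddle point. The forecaster judged the heavy-atom rearrangement to be the costly part, so C5-C9 should still be long there. N4-H4 was therefore expected to be further along than C5-C9.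

The energies are electronic energies at B3LYP-D3/TZVP in the gas phase, each side as the set optimised it, each molecule on its own: the energies and the saddle point come from the RGD1 data set, which assigned the saddle point to this reaction with a trained classifier and reports no path followed from it at a DFT level. Ours are the bond orders (Wiberg, IAO basis) and the IAO charges, at B3LYP-D3(BJ)/def2-SVP on the set's geometries.

The optimised saddle point has lengths of 1.98 Å for C5-C9 and 1.12 Å for H4-N7 and 1.78 Å for C2-C5 and 1.51 Å for N4-H4 at the transition state. For the new carbon-carbon contact, the forecast of 2.20 Å for C5-C9 came out 0.22 Å too long. The forecast of 1.28 Å for N4-H4 came out 0.23 Å too short. How far has each bond come? On the hydrogen side, N4-H4 has made 71% of its change in bond order, and H4-N7 has made 69% of its change in bond order. On the carbon side, C5-C9 has made 49% of its change in bond order, and C2-C5 has made 35% of its change in bond order. Comparing the hydrogen transfer with the cleavage of the carbon skeleton, N4-H4 is further along than C2-C5 at the transition state, and H4-N7 is further along than C2-C5 at the transition state. As to N4-H4 against C5-C9: the blind forecast that N4-H4 would be further along than C5-C9 at the transition state has the numbers leaning in its favour: they put N4-H4 ahead, though not by enough on every measure for a firm call. Over the whole ring, the four forming and breaking bonds have made 56% of their change in bond order on average at the transition state, and the transition state is central.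

How high is the saddle point? The calculation finds a 56.7 kcal/mol barrier above the separate reactants. With regard to this height, the blind forecast of 41.0 kcal/mol for the barrier came out 15.7 kcal/mol too low. The two sides differ by a reaction energy that comes to 3.6 kcal/mol. The way back has a reverse barrier of 53.1 kcal/mol above the separate products. A second calculation, at the more reliable ωB97M-V/def2-TZVP//B3LYP-D3(BJ)/def2-SVP and with each molecule at its lowest located minimum, gives this step a forward barrier of 64.6 kcal/mol.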